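`N[NH:5][C:3](=O)[N:2]=[CH2:6]`

N5-C6 and N5-C3 are the bonds to be made and broken in `N[NH:5][C:3](=O)[N:2]=[CH2:6]>>N[NH:5][CH2:6][N:2]=[C:3]=O`. The steps of one class all share one pattern of changing bonds between the same elements; in this step a carbon-nitrogen bond forms, a carbon-nitrogen bond breaks, a carbon-nitrogen single bond becomes a double bond and a carbon-nitrogen double bond becomes a single bond; the members are steps that start from one molecule, taken from a public data set and computed anew. In the steps of one class the same bonds change and the same ones share an atom; the members have at most 10 non-hydrogen atoms.

What is the starting molecule? It is an open chain of six non-hydrogen atoms with no ring. C3 is a carbonyl carbon: it bears a doubly bound oxygen and stands between N2 and N5. N2 carries a double bond to C6, a methylene end. N5 bears one hydrogen and a terminal amino group, and with that group it forms a hydrazine unit on the carbonyl carbon.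

What happens at the reacting atoms? N5-C6 forms and N5-C3 breaks, so the hydrazine unit passes from the carbonyl carbon to the methylene carbon. C6-N2 drops to a single bond, and C3-N2 rises to a double bond.

What shape do these atoms take on the way? At the saddle point N5, C3, N2 and C6 form a ring of four atoms.

What is new in the product? It is an isocyanate: C3 now bears N2 and the oxygen, each by a double bond. C6 is now a methylene carbon that links N2 to the hydrazine unit through single bonds.

Electronic energies in the gas phase, barriers from the minimum at the reactant end of the path; both levels on geometries from B3LYP-D3(BJ)/def2-SVP. The barrier of this step: 48.3 kcal/mol at B3LYP/def2-SVP; 47.8 kcal/mol at B3LYP-D3(BJ)/def2-SVP; the move, -0.5 kcal/mol. For that change the class's median is -0.7 kcal/mol over 116 steps computed alike; eight of ten lie between -2.3 kcal/mol and 0.0 kcal/mol; this step lies inside that span. Here the allowance outweighs the class's median move, -0.7 kcal/mol; take the barrier at B3LYP/def2-SVP of a next step computed alike and add the median of its class; the barrier at B3LYP-D3(BJ)/def2-SVP should lie within 1.6 kcal/mol of that: eight of ten or more of the counted steps lay inside. If nothing is added, this step's barrier at B3LYP/def2-SVP is 0.5 kcal/mol off the one at B3LYP-D3(BJ)/def2-SVP; once the median is added the distance is 0.2 kcal/mol (the sum: 47.6 kcal/mol): within the allowance. The 116 steps counted include this step.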